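Read the groups on the reacting atoms straight off the drawing, `O=[N+]([O-])c1ccc([C:2]#[N+:5][N-:7][C:8](c2ccccc2)=[O:4])cc1>>O=[N+]([O-])c1ccc(-[c:2]2[o:4][c:8](-c3ccccc3)[n:7][n:5]2)cc1`: C2 carries a phenyl ring with a nitro group para to it, and C8 carries a plain phenyl ring and the carbonyl oxygen O4.

As drawn, from left to right, this step is a ring closure of an N-acyl nitrile imine to a 1,3,4-oxadiazole.

Left side. The stretch between the two aryl rings is an open chain of C2, N5, N7 and C8, with O4 hanging off its end. C2 has two neighbours, the aryl carbon and N5, and its link to N5 is drawn triple. N5 has the formal plus charge, N7 next to it has the formal minus charge, and N7 is bonded to the carbonyl carbon C8. O4 is terminal, double-bonded to C8 and to nothing else.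

Right side. The product has a five-membered ring of two carbons, two nitrogens and one oxygen, with one aryl ring on each ring carbon. Both ring nitrogens have two ring neighbours and no substituent.

The one new bond is C2-O4, which closes the ring: it joins the carbonyl oxygen to the carbon at the other end of the chain. Nothing breaks, since every pair of atoms bonded on the left is bonded on the right. In a Kekulé drawing of the ring, C8-O4 drops to a single bond and N7-C8 rises to a double bond. C2-N5, triple on the left, is double in that same drawing. The formal charges on N5 and N7 are gone on the right, and O4 is now the ring oxygen between C2 and C8.

All energies are electronic energies in the gas phase; the two levels differ in how the energy is computed, not in the structures: the geometries are those of B3LYP-D3(BJ)/def2-SVP; reaction energies are differences between the reactant and the product, each at its lowest located minimum. For this step the calculation gives a reaction energy of -39.1 kcal/mol at M06-2X/def2-TZVP and of -42.5 kcal/mol at ωB97M-V/def2-TZVP, a shift of -3.4 kcal/mol. In this class, with 134 steps counted, shifts run from -3.6 kcal/mol to -3.1 kcal/mol in eight cases of ten, with a median of -3.3 kcal/mol; this step, one of those counted, lies inside that span. On a further step of the class, take 3.3 kcal/mol off its reaction energy at M06-2X/def2-TZVP to estimate the one at ωB97M-V/def2-TZVP, with a margin of 0.3 kcal/mol, as far as that span reaches from the median; that margin is on the change of level alone. Applied to this step, the rule turns -39.1 kcal/mol into -42.4 kcal/mol (less 3.3 kcal/mol); at ωB97M-V/def2-TZVP the calculation gives -42.5 kcal/mol; the difference, 0.1 kcal/mol, is inside the margin.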